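The forecaster thought of a cycloaddition at the first look, a bent chain of three nitrogens closing onto an alkyne in one move.

I start from the drawing. Partner A is `[NH:3]=[NH+:8][NH-:6]`, which bears N3, N6 and N8, and partner B is `[CH:5]#[CH:4]`, which bears C4 and C5. The chain runs N3, N8, N6. N8 carries the positive formal charge and N6 the negative one. N3 is joined to N8 by a double bond. C4 and C5 share a triple bond, and each bears one hydrogen. I commit to the bonds now. N3-C5 forms. N6-C4 forms. A ring of five atoms closes. N3-N8 drops to a single bond. C5-C4 is drawn as a double bond in the product.

Now I follow the forecaster. The forecaster reasoned that the two nitrogen ends should attack the two carbons at once. The forecaster judged the two ends alike and the two carbons alike. The forecaster concluded that the two new bonds should have one common length. The forecaster pictured the bent chain as already shaped to span the two carbons. The forecaster judged partner A to be a very reactive high-energy tautomer. The forecaster argued that a plain, unactivated alkyne should raise the barrier somewhat. The forecaster still judged the reactive chain to count for more. The forecaster reasoned that a strongly exothermic reaction should reach its transition state early. Long forming bonds would come with that early point.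

I turn to the calculation. How high is the climb? Barriers are counted from the complex of the two partners; unless something else is named they are given in electronic energy, in the gas phase, at PBE0-D3(BJ)/def2-TZVP//B3LYP-D3(BJ)/def2-SVP. Keeping the structures of the saddle point and of the minima on both sides as B3LYP-D3(BJ)/def2-SVP gave them, the barrier in electronic energy above the complex of the two partners in the gas phase is 15.8 kcal/mol at B3LYP-D3(BJ)/def2-SVP, 14.7 kcal/mol at B3LYP-D3(BJ)/6-31G(d), 16.2 kcal/mol at M06-2X/6-31G(d), 19.5 kcal/mol at ωB97X-D/6-311+G(d,p) and 14.9 kcal/mol at PBE0-D3(BJ)/def2-TZVP. The blind forecast of 11.0 kcal/mol for the barrier in electronic energy above the complex of the two partners at PBE0-D3(BJ)/def2-TZVP//B3LYP-D3(BJ)/def2-SVP in the gas phase was 3.9 kcal/mol too low.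

I note the whole step next. The calculation gives a -53.7 kcal/mol reaction energy in electronic energy between the minima at the two ends of the path at PBE0-D3(BJ)/def2-TZVP//B3LYP-D3(BJ)/def2-SVP in the gas phase.

Now the new bonds, one at a time. I take N3-C5. The optimised saddle point has an N3-C5 distance of 2.15 Å at the transition state. The forecast of 2.25 Å for N3-C5 was 0.10 Å too long, which counts as a hit. Then N6-C4. The same structure holds an N6-C4 distance of 2.15 Å. The forecast of 2.25 Å for N6-C4 was 0.10 Å too long, which counts as a hit. The path closes with an N3-C5 distance of 1.43 Å at the product end of the path and an N6-C4 distance of 1.43 Å.

Distance is one gauge, and bond order is another. Here the charges are IAO charges and the bond orders are of Wiberg's kind, in the IAO basis, at B3LYP-D3(BJ)/def2-SVP. The saddle point carries a bond order of 0.37 for N3-C5 at the transition state and a bond order of 0.37 for N6-C4. The bonds already in place carry a bond order of 1.33 for N3-N8, a bond order of 2.55 for C5-C4 and a bond order of 1.33 for N8-N6.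

Charge comes next. On the nitrogen side the path starts with N3 with a charge of -0.46 e at the reactant end of the path and reaches N3 with a charge of -0.38 e at the transition state. On the carbon side it starts with C5 with a charge of -0.20 e at the reactant end of the path and reaches C5 with a charge of -0.21 e at the transition state. Across the two molecules, partner A has given up 0.07 e of charge at the transition state, and partner B has taken up 0.07 e of charge at the transition state.

I check the frontier orbitals. Partner A brings the HOMO of partner A at -6.5 eV at B3LYP-D3(BJ)/def2-SVP and the LUMO of partner A at -0.9 eV at B3LYP-D3(BJ)/def2-SVP. Partner B brings the HOMO of partner B at -8.0 eV at B3LYP-D3(BJ)/def2-SVP and the LUMO of partner B at 1.0 eV at B3LYP-D3(BJ)/def2-SVP. Of the two pairings, the gap from the HOMO of partner B to the LUMO of partner A at B3LYP-D3(BJ)/def2-SVP, 7.1 eV, is smaller than the gap from the HOMO of partner A to the LUMO of partner B at B3LYP-D3(BJ)/def2-SVP, 7.5 eV.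

Last question: where on the path does the saddle point stand? Along the path N3-C5 and N6-C4 change together, and the path runs in one stage. On average the two forming bonds stand at 34% of their change in bond order at the transition state. The blind forecast that the transition state would be early holds: this is an early transition state. With the geometries unchanged, a better level, ωB97M-V/def2-TZVP, gives this step a reaction energy of -50.5 kcal/mol.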